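`C/[C:3](N)=[N:5]\[CH:6]=[CH:8]\O`

A: Four atoms carry the whole change: C3, N5, C6 and C8. In `C/[C:3](N)=[N:5]\[CH:6]=[CH:8]\O` they stand in a chain, and at the saddle point the reacting atoms form a ring of four atoms.

B: Read me the bonds off the drawing.

A: C3-C8 forms, and that closes the chain. C8-C6 drops to a single bond. C6-N5 rises to a double bond. C3-N5 drops to a single bond. What comes out is `C[C:3]1(N)[N:5]=[CH:6][CH:8]1O`.

B: And the groups on those atoms?

A: C3 bears a methyl group and an amino group, and C8 bears the hydroxyl group. They all stay where they are. C6 bears hydrogen alone, and N5 bears nothing beyond its two ring neighbours.

B: Then the questions are plain. How high is the climb to that saddle point? Where does the ring product lie against the open chain? And how far does each answer move when the level changes?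

A: We need a convention for the energies, then: unless something else is named, an energy here is an electronic energy at B3LYP-D3(BJ)/def2-SVP in the gas phase, and a barrier is counted from the minimum at the reactant end of the path. The saddle point and the minima on both sides were optimised there, and every other level is a single point on those structures.

B: Start with the geometry's own level.

A: For the ring closure the calculation finds a barrier of 36.7 kcal/mol in electronic energy above the minimum at the reactant end of the path at B3LYP-D3(BJ)/def2-SVP in the gas phase. The product end comes with a reaction energy of 18.5 kcal/mol in electronic energy between the minima at the two ends of the path at B3LYP-D3(BJ)/def2-SVP in the gas phase.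

B: Now the same name minus its dispersion term, same basis set.

A: There we have a barrier of 37.2 kcal/mol in electronic energy above the minimum at the reactant end of the path at B3LYP/def2-SVP//B3LYP-D3(BJ)/def2-SVP in the gas phase. As for the shift, set against B3LYP-D3(BJ)/def2-SVP, B3LYP/def2-SVP//B3LYP-D3(BJ)/def2-SVP moves the barrier, counted from the minimum at the reactant end of the path, by 0.5 kcal/mol, which counts as about the same, both in electronic energy in the gas phase. For the product end this level gives a reaction energy of 19.3 kcal/mol in electronic energy between the minima at the two ends of the path at B3LYP/def2-SVP//B3LYP-D3(BJ)/def2-SVP in the gas phase.

B: Next the two levels with the other basis set. Which comes first?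

A: I take them as their names run. The first of them yields a barrier of 36.7 kcal/mol in electronic energy above the minimum at the reactant end of the path at M06-2X/def2-TZVP//B3LYP-D3(BJ)/def2-SVP in the gas phase. In comparison, set against B3LYP-D3(BJ)/def2-SVP, M06-2X/def2-TZVP//B3LYP-D3(BJ)/def2-SVP moves the barrier, counted from the minimum at the reactant end of the path, by 0.0 kcal/mol, which counts as about the same, both in electronic energy in the gas phase.

B: And its reaction energy?

A: Computed on the same structures, it is a reaction energy of 14.6 kcal/mol in electronic energy between the minima at the two ends of the path at M06-2X/def2-TZVP//B3LYP-D3(BJ)/def2-SVP in the gas phase.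

B: One level remains. What does it say about the two ends of the path?

A: Between chain and ring it puts a reaction energy of 11.9 kcal/mol in electronic energy between the minima at the two ends of the path at ωB97M-V/def2-TZVP//B3LYP-D3(BJ)/def2-SVP in the gas phase.

B: And for the climb?

A: The single points return a barrier of 34.6 kcal/mol in electronic energy above the minimum at the reactant end of the path at ωB97M-V/def2-TZVP//B3LYP-D3(BJ)/def2-SVP in the gas phase.

B: How does that stand beside the number we began with?

A: For this saddle point, set against B3LYP-D3(BJ)/def2-SVP, ωB97M-V/def2-TZVP//B3LYP-D3(BJ)/def2-SVP lowers the barrier, counted from the minimum at the reactant end of the path, by 2.0 kcal/mol, both in electronic energy in the gas phase.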